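I start with what has to be built: in `CC[N+:1](=[CH2:8])[O-:6].CC/[CH:5]=[N:4]/C>>CC[N:1]1[CH2:8][C@@H:5](CC)[N:4](C)[O:6]1` the bonds to make are C8-C5 and O6-N4. No drawn bond has to break outright, yet C8-N1 drops to a single bond, and so does C5-N4. In the drawing, N1 carries a plus charge and O6 a minus charge, and in the product both of these atoms are neutral. The atoms N1, C8, C5, N4 and O6 end up in one ring of five atoms, with the ethyl group on N1, the methyl group on N4 and the other ethyl group on C5.

As drawn, from left to right, this step is a 1,3-dipolar cycloaddition of a nitrone to an imine.

This way round is one of two ways in which these two partners could add; calculation alone does not settle which way such partners take in an experiment.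

The transition state on this path is exo, with the ethyl group on C5 pointing away from N1, the dipole's middle atom.

How high is the climb to that saddle point? And when somebody quotes "the barrier" to me, which kind of energy do I get, and from which starting point is it counted?

To keep the numbers straight, unless the sentence names something else, read every energy as electronic energy at ωB97M-V/def2-TZVP on geometries from B3LYP-D3(BJ)/def2-SVP in the gas phase and every barrier as measured from the separated molecules. On that footing, the calculation gives the step a 27.7 kcal/mol barrier at ωB97M-V/def2-TZVP//B3LYP-D3(BJ)/def2-SVP in the gas phase, in electronic energy, above the separated molecules. Zero-point energy comes in next, and the step shows a 29.1 kcal/mol barrier at ωB97M-V/def2-TZVP//B3LYP-D3(BJ)/def2-SVP in the gas phase, in electronic energy with zero-point energy, above the separated molecules. For enthalpy, the figure is a 28.5 kcal/mol barrier at ωB97M-V/def2-TZVP//B3LYP-D3(BJ)/def2-SVP in the gas phase, in enthalpy, above the separated molecules.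

The free energy of activation is the gap in free energy between the saddle point and the starting point at a given temperature and standard state, the quantity that enters the rate of a step.

In its plain harmonic form, the step has a 41.6 kcal/mol barrier at ωB97M-V/def2-TZVP//B3LYP-D3(BJ)/def2-SVP in the gas phase, in free energy (harmonic, 1 atm), above the separated molecules. Treating the low modes after Grimme brings a 42.4 kcal/mol barrier at ωB97M-V/def2-TZVP//B3LYP-D3(BJ)/def2-SVP in the gas phase, in free energy (low modes after Grimme, 1 atm), above the separated molecules. Moving to the other standard state gives a 39.8 kcal/mol barrier at ωB97M-V/def2-TZVP//B3LYP-D3(BJ)/def2-SVP in the gas phase, in free energy (harmonic, 1 M), above the separated molecules. With the low modes after Grimme on that same standard state, the figure is a 40.5 kcal/mol barrier at ωB97M-V/def2-TZVP//B3LYP-D3(BJ)/def2-SVP in the gas phase, in free energy (low modes after Grimme, 1 M), above the separated molecules.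

So far, every count has started from the separated molecules. The two partners can also sit together as a complex, and that complex is a starting point of its own. Counted from there, the calculation shows a 31.8 kcal/mol barrier at ωB97M-V/def2-TZVP//B3LYP-D3(BJ)/def2-SVP in the gas phase, in electronic energy, above the complex of the two partners. From the same complex, the free energy with Grimme's low modes comes out as a 34.5 kcal/mol barrier at ωB97M-V/def2-TZVP//B3LYP-D3(BJ)/def2-SVP in the gas phase, in free energy (low modes after Grimme, 1 atm), above the complex of the two partners.

How far apart do the two zeros lie? Counted from the complex of the two partners the barrier in electronic energy at B3LYP-D3(BJ)/def2-SVP in the gas phase is 6.7 kcal/mol higher than counted from the separated molecules. Keep basis-set superposition in mind: with a double-zeta basis, partners that sit close use each other's basis functions, so the complex and the saddle point both come out a few kcal/mol too low relative to the separated molecules.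

Where does the step lead once the ring is closed?

The calculation finds a reaction energy of 5.5 kcal/mol at ωB97M-V/def2-TZVP//B3LYP-D3(BJ)/def2-SVP in the gas phase, in electronic energy, between the minima at the two ends of the path.

The step also carries a reaction energy of 11.5 kcal/mol at B3LYP-D3(BJ)/def2-SVP in the gas phase, in electronic energy, between the minima at the two ends of the path.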